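In `CC[C@@H:4]([CH:8]=[CH2:3])[O:6][C:1](C)=[CH2:2]` the oxygen O6 links two carbon chains. On one side it is bonded to C4, which carries an ethyl group and the vinyl group made of C8 and C3. On the other side it is bonded to C1, which carries a methyl group and the terminal methylene C2. Both C2 and C3 are unsubstituted methylene ends.

Which bonds must change to reach `CC/[CH:4]=[CH:8]/[CH2:3][CH2:2][C:1](C)=[O:6]`? C2-C3 forms and O6-C4 breaks. C1-O6 rises to a double bond, and C4-C8 rises to a double bond. C2-C1 drops to a single bond, and C8-C3 drops to a single bond. The product is a methyl ketone whose chain holds the alkene between C4 and C8.

What shape do the reacting atoms take at the saddle point? There C1, C2, C3, C8, C4 and O6 form a ring of six atoms, and the optimised structure has it as a chair. This saddle point and the minima on both sides of it were optimised at B3LYP-D3(BJ)/def2-SVP in the gas phase.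

How high is the saddle point above the starting ether, and what does the step give back? A convention comes in here: what follows is electronic energy at B3LYP-D3(BJ)/def2-SVP in the gas phase wherever nothing else is named, with each barrier counted from the reactant at its lowest located minimum. The geometry's own level yields a barrier of 25.5 kcal/mol in electronic energy above the reactant at its lowest located minimum at B3LYP-D3(BJ)/def2-SVP in the gas phase. For the two sides of the step the calculation finds a reaction energy in electronic energy between the separate, relaxed molecules of the two sides at B3LYP-D3(BJ)/def2-SVP in the gas phase that comes to -19.2 kcal/mol.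

What do single points at other levels say of the same step? Take the level named without the dispersion term. It returns a barrier of 26.1 kcal/mol in electronic energy above the reactant at its lowest located minimum at B3LYP/6-31G(d)//B3LYP-D3(BJ)/def2-SVP in the gas phase, along with a reaction energy in electronic energy between the separate, relaxed molecules of the two sides at B3LYP/6-31G(d)//B3LYP-D3(BJ)/def2-SVP in the gas phase that comes to -21.1 kcal/mol. As for the shift, set against B3LYP-D3(BJ)/def2-SVP, B3LYP/6-31G(d)//B3LYP-D3(BJ)/def2-SVP moves the barrier, counted from the reactant at its lowest located minimum, by 0.6 kcal/mol, which counts as about the same, both in electronic energy in the gas phase.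

And with the dispersion term back in the name? The single points now come to a barrier of 24.1 kcal/mol in electronic energy above the reactant at its lowest located minimum at B3LYP-D3(BJ)/6-31G(d)//B3LYP-D3(BJ)/def2-SVP in the gas phase, and to a reaction energy in electronic energy between the separate, relaxed molecules of the two sides at B3LYP-D3(BJ)/6-31G(d)//B3LYP-D3(BJ)/def2-SVP in the gas phase that comes to -19.9 kcal/mol. Here, set against B3LYP-D3(BJ)/def2-SVP, B3LYP-D3(BJ)/6-31G(d)//B3LYP-D3(BJ)/def2-SVP lowers the barrier, counted from the reactant at its lowest located minimum, by 1.4 kcal/mol, both in electronic energy in the gas phase.

What remains is the level that differs in both parts of its name. For the saddle point it has a barrier of 29.9 kcal/mol in electronic energy above the reactant at its lowest located minimum at ωB97X-D/6-311+G(d,p)//B3LYP-D3(BJ)/def2-SVP in the gas phase. The ketone comes with a reaction energy in electronic energy between the separate, relaxed molecules of the two sides at ωB97X-D/6-311+G(d,p)//B3LYP-D3(BJ)/def2-SVP in the gas phase that comes to -21.5 kcal/mol. For the barrier, set against B3LYP-D3(BJ)/def2-SVP, ωB97X-D/6-311+G(d,p)//B3LYP-D3(BJ)/def2-SVP raises the barrier, counted from the reactant at its lowest located minimum, by 4.4 kcal/mol, both in electronic energy in the gas phase.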